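Given `[C:1](#[CH:8])c1cnc2c(n1)n(c(=O)o2)C(CC)CC.[N-:4]=[N+:6]=[N:7]c1ccc(OC)cc1>>n1(c(oc2c1nc(-[c:1]1[n:7]([n:6][n:4][cH:8]1)-c1ccc(cc1)OC)cn2)=O)C(CC)CC`, the forecaster thought of the azide adding across the terminal alkyne as a three-atom partner. As drawn, the step is a cycloaddition of an azide to a terminal alkyne that gives the 1,5-triazole. In the drawn product C8 is bonded to N4 and C1 is bonded to N7, so a triazole ring closes, with the anisyl ring on N7 and the fused ring system of the substrate on C1.

The forecaster reasoned that the main cost should be the bending of both the azide and the alkyne out of their linear shapes. It thought that bond formation would pay this back only afterwards. It reasoned that contacts between the two partners would be lost at the transition state, and that this would add to the barrier. The forecaster expected the electron-poor ring of the substrate to make the alkyne a better acceptor. The methoxy group should make the azide a slightly better donor, and the forecaster expected both effects to lower the barrier. The two aryl groups would have to sit next to each other, and the forecaster judged that this would work against that gain.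

The forecaster judged C8 to be unhindered and to be the electrophilic end of an alkyne polarised by the heteroaryl ring. It thought N4 would be unhindered and would carry substantial negative charge. The forecaster therefore expected C8-N4 to be the shorter of the two new bonds at the saddle point. The forecaster thought C1-N7 would be the longer one because it would join the two substituted and more hindered centres. It reasoned that N7 would be a poorer partner for the carbon bearing the heteroaryl ring.

The neural network potential OrbMol v2 produced both geometries and energies. The potential was trained to match ωB97M-V with def2-TZVPD. A small network taught on related steps at the potential's target DFT level corrected both geometries and energies. Throughout, the measure is gas-phase electronic energy, from the two partners' complex. On the height of the step, the calculation arrives at an activation barrier of 26.2 kcal/mol. The blind guess of 21.0 kcal/mol for the barrier lay 5.2 kcal/mol too low. The step as drawn carries an energy of reaction of -63.5 kcal/mol from one end of the path to the other. The barrier is counted from one arrangement and conformer of the partners, and a lower one is not ruled out.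

Turning to the bonds, bond orders (Wiberg) and charges are those of GFN2-xTB. In the product the new ring shows a C8-N4 separation of 1.36 Å in the path's last minimum and a C1-N7 distance of 1.36 Å at the product end of the path. The saddle point carries C8-N4 with a bond order of 0.31 at the saddle and C1-N7 with a bond order of 0.21. Beside these stand C8-C1 with a bond order of 2.52 and N6-N4 with a bond order of 2.05. The optimised structure of the saddle point has C8-N4 measuring 2.08 Å in the transition structure. The forecast of 2.05 Å for C8-N4 turned out 0.03 Å too short. The other new bond comes in as a C1-N7 distance of 2.17 Å in the transition structure. The forecast of 2.28 Å for C1-N7 came out 0.11 Å too long.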